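`N#Cc1ccc([N:9]=[N+:7]=[N-:2])cc1.C[CH:3]=[CH2:4]>>C[C@H:3]1[N:2]=[N:7][N:9](c2ccc(C#N)cc2)[CH2:4]1`

`N#Cc1ccc([N:9]=[N+:7]=[N-:2])cc1.O=C[CH:3]=[CH2:4]>>N#Cc1ccc([N:9]2[N:7]=[N:2][C@@H:3](C=O)[CH2:4]2)cc1`

The two reactions shown share their class: either one, taken from left to right as drawn, is a 1,3-dipolar cycloaddition of an azide to an alkene.

The one change between the two structures is the group on C3: a methyl group in the methyl member, a formyl group in the formyl member. Left-hand sides first. The methyl member has the azide and propene; the formyl member has the same azide and acrolein. The azide is a benzene ring with a cyano group and, para to it, the chain N9, N7, N2, with N9 attached to the ring. N7 carries a formal positive charge and N2 a formal negative one. In each alkene, C3 and C4 are joined by a double bond, and C4 is a terminal methylene carbon.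

Right-hand sides: one molecule in each member, with a five-membered ring of N9, N7, N2, C3 and C4, and the formal charges are gone. For both members, the bond changes are the same. N9-C4 forms and N2-C3 forms. N9-N7 drops to a single bond, and C4-C3 drops to a single bond. No bond between labelled atoms is lost outright.

Now the position of the changed group. It sits directly on C3, an atom whose bonds change, on each side: on an alkene carbon on the left, on a ring carbon bonded to N2 and C4 on the right. In the formyl member, the carbonyl carbon is the atom attached to C3.

Either member's reaction energy is a difference between the separate, relaxed molecules of the two sides: right-hand side less left-hand side; the four reaction energies are electronic energies, computed for the gas phase; which member has the lower, that is the more negative, reaction energy is said only for differences above 1.0 kcal/mol; at neither level is a structure relaxed again: reactants and products stand as optimised at B3LYP-D3(BJ)/def2-SVP.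

Taken at M06-2X/def2-TZVP, the reaction energy is -30.2 kcal/mol in the methyl member's case and -25.9 kcal/mol in the formyl member's; the methyl member's reaction energy is the lower of the two, by 4.3 kcal/mol.

At ωB97M-V/def2-TZVP, -32.8 kcal/mol is computed as the reaction energy of the methyl member, -28.6 kcal/mol as that of the formyl member; the difference comes to 4.2 kcal/mol, and the lower value belongs to the methyl member.

The difference, the formyl member's reaction energy less the methyl member's, is what a formal exchange would cost or give: the formyl member's reaction forwards together with the methyl member's backwards.

Between M06-2X/def2-TZVP and ωB97M-V/def2-TZVP the shifts in reaction energy are -2.6 kcal/mol for the methyl member, -2.7 kcal/mol for the formyl member: the difference goes from +4.3 kcal/mol to +4.2 kcal/mol, a change of 0.1 kcal/mol.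

From 505 reactions of this class 490 pairs were formed and counted: the median sizes are 3.4 kcal/mol for the shift of a reaction energy and 0.2 kcal/mol for the change of a difference; in eight pairs out of ten the change stays at 0.4 kcal/mol or less; ranking is possible at M06-2X/def2-TZVP for 333 pairs: at ωB97M-V/def2-TZVP the ranking comes out the same in 317, opposite in none, too close to call in 16; this pair was itself counted.

Looking ahead to the next pair of this class, take the difference at ωB97M-V/def2-TZVP to be its value at M06-2X/def2-TZVP: within 0.4 kcal/mol of that value eight times out of ten; the lower member stays the lower in 317 of 333 pairs that can be ranked; single reaction energies are shifted at least twice as much, 3.4 kcal/mol against 0.2 kcal/mol in the median; the 0.4 kcal/mol reflects how the differences scatter, not how accurate either level is.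

This pair's own difference changes by 0.1 kcal/mol between the two settings, within the rule's 0.4 kcal/mol; and the methyl member keeps the lower reaction energy from M06-2X/def2-TZVP to ωB97M-V/def2-TZVP.

How often such an estimate holds was counted on some computed cases of the class; for further cases it may hold less often.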